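The methoxycarbonyl member: `COC(=O)c1ccccc1[C:8]1=[CH:4][C:3](=[O:1])[C:9](=[O:7])[O:10]1>>COC(=O)c1ccccc1[C:8]([CH:4]=[C:3]=[O:1])=[O:10].[C-:9]#[O+:7]`. The 1,3-dioxolan-2-yl member: `c1ccc([C:8]2=[CH:4][C:3](=[O:1])[C:9](=[O:7])[O:10]2)c(C2OCCO2)c1>>c1ccc([C:8]([CH:4]=[C:3]=[O:1])=[O:10])c(C2OCCO2)c1.[C-:9]#[O+:7]`. The two reactions shown share their class: either one, taken from left to right as drawn, is a loss of carbon monoxide from a furan-2,3-dione to an alpha-oxoketene.

In both reactions the left-hand side is one molecule, built on a five-membered ring of four carbons and one oxygen with a benzene ring attached, and the right-hand side is two molecules: carbon monoxide and an open-chain alpha-oxoketene that carries the benzene ring. On the left, the ring runs from O10 through C9, C3, C4 and C8 back to O10; C3 bears O1, C9 bears O7, and C8 bears the benzene ring. Two bonds break, O10-C9 and C9-C3, and the five-membered ring is gone on the right. No bond on the right joins two atoms that are unbonded on the left. O10-C8 rises to a double bond, C3-C4 rises to a double bond, and C4-C8 drops to a single bond. C9 and O7, double-bonded on the left, are the carbon monoxide on the right, drawn with a triple bond.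

The one group that is changed stands on the benzene ring. The methoxycarbonyl member has there a carbonyl carbon bearing a methoxy oxygen; the 1,3-dioxolan-2-yl member has a carbon bearing one hydrogen and two oxygens of a further ring. On each side the group stands on the benzene carbon adjacent to the one attached to C8. Three bonds lie between C8 and the group's attached carbon, on the left-hand and right-hand sides alike.

Neither the level nor the medium changes: each number is a reaction energy at B3LYP-D3(BJ)/def2-SVP in the gas phase; the structures of reactants and products were optimised once, at B3LYP-D3(BJ)/def2-SVP, and their harmonic frequencies come from that level too; lower means more negative or less positive, and a lower member is named only where the two differ by more than 1.0 kcal/mol; both reaction energies are defined alike: the difference between the separate, relaxed molecules of the two sides, with the left-hand side subtracted; the conditions behind a free energy are an ideal gas at 1 atm for each molecule, and 298.15 K; one molecule ends as two in both reactions: translation and rotation are gained at the cost of vibration, a gain of entropy that the free energy counts and the electronic energy does not. Taken in electronic energy, the reaction energy is 21.6 kcal/mol in the methoxycarbonyl member's case and 22.1 kcal/mol in the 1,3-dioxolan-2-yl member's; neither is named as the lower, since 0.5 kcal/mol is too close to call. In free energy the reaction energy of the methoxycarbonyl member is 5.3 kcal/mol and that of the 1,3-dioxolan-2-yl member 6.7 kcal/mol; the two differ by 1.4 kcal/mol, with the methoxycarbonyl member the lower. On paper, the 1,3-dioxolan-2-yl member's reaction forwards and the methoxycarbonyl member's backwards add up to an exchange, whose energy is the 1,3-dioxolan-2-yl member's reaction energy less the methoxycarbonyl member's. Between electronic energy and free energy the shifts in reaction energy are -16.3 kcal/mol for the methoxycarbonyl member, -15.4 kcal/mol for the 1,3-dioxolan-2-yl member; with its sign, the difference is +0.5 kcal/mol before and +1.4 kcal/mol after the change, 0.9 kcal/mol apart. Within the class (341 counted pairs from 235 reactions), the median sizes are 15.7 kcal/mol for the shift of a reaction energy and 0.3 kcal/mol for the change of a difference; in eight pairs out of ten the change stays at 0.6 kcal/mol or less; a lower member is named in electronic energy in 196 pairs; in free energy that member stays lower in 188, gives way in none, and the call is too close in 8; the pairs counted for the class include this pair. Given a further pair from this class, take the difference in free energy to be its value in electronic energy: within 0.6 kcal/mol of that value eight times out of ten; the ranking is kept in 188 of 196 ranked pairs; single reaction energies are shifted at least twice as much, 15.7 kcal/mol against 0.3 kcal/mol in the median; what is measured is the change of the kind of energy, not the error of the harmonic treatment. For this pair the rule is off by 0.9 kcal/mol, a miss outside the 0.6 kcal/mol that covers eight pairs in ten; the call is too close in electronic energy; in free energy the lower reaction energy belongs to the methoxycarbonyl member.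

How often such an estimate holds was counted on some computed cases of the class; for further cases it may hold less often.

The electronic reaction energies are better taken from ωB97M-V/def2-TZVP, which on the same geometries gives +14.4 kcal/mol for the methoxycarbonyl member and +14.4 kcal/mol for the 1,3-dioxolan-2-yl member.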